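The forecaster could see the structures, the bonds that change and what was asked, and it could see no number of the calculation: no energy, no distance, no bond order.

The step as drawn is `CCOC(=O)[C:8](COC/[CH:7]=[CH:4]/[CH:2]=[CH2:9])=[CH2:3]>>CCOC(=O)[C@:8]12COC[C@@H:7]1[CH:4]=[CH:2][CH2:9][CH2:3]2`. As drawn, from left to right, this step is an intramolecular Diels-Alder reaction.

In the reactant a chain of four carbons, C7, C4, C2 and C9, carries two double bonds, C4-C7 and C9-C2, and C9 is a terminal methylene. A further double bond, C3-C8, has a terminal methylene at C3 and the ester group at C8. A methylene, an ether oxygen and a second methylene link C8 to C7. Two bonds form, C9-C3 and C7-C8. C2-C4 rises to a double bond, and C9-C2, C4-C7 and C3-C8 drop to single bonds. The product holds a five-membered ring with the ether oxygen, fused to a six-membered ring that keeps one double bond. The ester group stands on a carbon shared by both rings. The path discussed has the trans shape at its transition state, and the carbonyl group on C8 is s-cis: its oxygen lies on the same side of its bond to C8 as the double bond C3-C8.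

The forecaster reasoned that the lone ester group would lower the empty orbital of the C3-C8 unit and pull electron density toward C8. It reasoned that C3 should then be the more electrophilic end and should bond sooner to C9. The forecaster argued that the bond to C8 should lag for electronic reasons and also because C8 would become a quaternary center carrying the ester group and the tether. It thought that the tether would have to fold to close the five-membered ring, at some added cost. The forecaster concluded that C9-C3 should be the short distance at the saddle point and that C7-C8 should stay considerably longer. The forecaster expected a thermally accessible step. It reasoned that the short tether and the quaternary center would raise the barrier a little. It reasoned that the intramolecular organization and the conjugation kept by the s-cis ester group should help. The forecaster concluded that the transition state would be central, since bonding would be only partly developed and one bond still long.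

Now to the calculation. The path has a single stage. For the energies, the level is ωB97M-V/def2-TZVP//B3LYP-D3(BJ)/def2-SVP in the gas phase and the energies are given in enthalpy, unless something else is named; a barrier is counted from the minimum at the reactant end of the path. The climb to the transition state comes out as a barrier in enthalpy above the minimum at the reactant end of the path at ωB97M-V/def2-TZVP//B3LYP-D3(BJ)/def2-SVP in the gas phase that comes to 20.4 kcal/mol. The blind forecast of 23.0 kcal/mol for the barrier in enthalpy above the minimum at the reactant end of the path at ωB97M-V/def2-TZVP//B3LYP-D3(BJ)/def2-SVP in the gas phase was 2.6 kcal/mol too high. For the whole step the calculation gives a -33.4 kcal/mol reaction energy in enthalpy between the minima at the two ends of the path at ωB97M-V/def2-TZVP//B3LYP-D3(BJ)/def2-SVP in the gas phase.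

The geometry of the saddle point is the next question. The bond joining the two methylene ends has a C9-C3 distance of 2.23 Å at the transition state. The forecast of 2.12 Å for C9-C3 was 0.11 Å too short, which counts as a hit. That bond finishes at a C9-C3 distance of 1.55 Å at the product end of the path. The bond closing the ether ring sits at a C7-C8 distance of 2.30 Å at the transition state. The forecast of 2.48 Å for C7-C8 was 0.18 Å too long. It finishes at a C7-C8 distance of 1.55 Å at the product end of the path. C7-C8 at the transition state, 2.30 Å, is longer than C9-C3, 2.23 Å.

By bond order is meant the Wiberg bond order in the IAO basis, by charge the IAO charge, at B3LYP-D3(BJ)/def2-SVP. How far have the forming bonds come at the saddle point? The optimised structure shows a bond order of 0.38 for C9-C3 at the transition state and a bond order of 0.25 for C7-C8. Among the other bonds, it carries a bond order of 1.52 for C9-C2, a bond order of 1.52 for C4-C7 and a bond order of 1.47 for C3-C8. Beside them stands a bond order of 1.35 for C2-C4. In terms of progress, C9-C3 stands at 38% of its change in bond order, and C7-C8 stands at 26% of its change in bond order. The two forming bonds have made 32% of their change in bond order on average, with a synchronicity of 0.82 at the transition state. The blind forecast that the transition state would be central does not hold: the saddle point is early.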